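Bonds to make and break, by their labels: what does `C[C:1](NCC[CH3:5])=[O:4]>>C[C@:1]1([OH:4])NCC[CH2:5]1` ask of C1, O4, C5 and H5? The class of this step gathers steps that start from one molecule, drawn from two public data sets and recomputed at one level, in each of which, as here, a carbon-carbon bond forms, a hydrogen-oxygen bond forms, a carbon-hydrogen bond breaks and a carbon-oxygen double bond becomes a single bond. In the steps of one class the same bonds change and the same ones share an atom; the members have at most 10 non-hydrogen atoms.

What is the starting molecule? It is an open-chain secondary amide. Its carbonyl carbon C1 bears a methyl group, the double-bonded O4 and the amide nitrogen. That nitrogen carries a hydrogen and a propyl chain of three carbons. C5 is the methyl end of that chain, with three hydrogens, and H5 is one of them.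

Which bonds change between these atoms? C5-C1 forms, joining the chain end to the carbonyl carbon. C5-H5 breaks and O4-H5 forms, both at the same hydrogen. C1-O4 drops to a single bond.

What do the reacting atoms make at the saddle point? There C1, C5, H5 and O4 form a ring of four atoms.

What is new in the product? `C[C@@:1]1([OH:4])[CH2:5]CCN1` holds a saturated ring of five atoms with the nitrogen in it, closed by C5-C1. C1 is now a stereocentre in that ring and bears a hydroxyl group, made of O4 and the former H5, beside its methyl group. C5 is now a ring methylene.

The two barriers are taken from the minimum at the reactant end of the path; one level serves throughout, B3LYP-D3(BJ)/def2-SVP in the gas phase, for geometries and harmonic frequencies too; in this class one molecule passes through the saddle point. No vibration is ever at rest; what all of them keep at absolute zero is the zero-point energy, and its change enters the barrier. For this step the calculation gives 82.3 kcal/mol in electronic energy and 78.7 kcal/mol with zero-point energy: its correction is -3.6 kcal/mol. Counted over 96 of the class's steps, the correction has a median of -3.5 kcal/mol; the middle four fifths reach from -4.5 kcal/mol to -2.6 kcal/mol; the step told here lies inside that range. The rule to carry over: electronic barrier less 3.5 kcal/mol gives the barrier with zero-point energy, within 1.0 kcal/mol for at least four in five counted steps. Tried on this step: 82.3 kcal/mol with 3.5 kcal/mol taken off comes to 78.8 kcal/mol; the calculation gives 78.7 kcal/mol: 0.1 kcal/mol off, inside the margin.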